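A: Take the drawing: `COc1cccc(N2CC[N@+:3]([CH2:6][CH:8]=[CH2:4])([O-:2])[C@H](CNC(=O)c3ccc(NS(C)(=O)=O)cc3)C2)c1>>[O:2]([N:3]1[C@H](CNC(c2ccc(cc2)NS(C)(=O)=O)=O)CN(c2cc(OC)ccc2)CC1)[CH2:4][CH:8]=[CH2:6]`. At first sight the forecaster thought that the charges on N3 and O2 should vanish in a strongly exothermic step. That should give an early transition state and an easy step in its own right.

B: What would push against that?

A: It would be the amide side chain. The forecaster reasoned that its hydrogen could reach O2 in the reactant. That contact should make O2 less nucleophilic and should stabilise the reactant more than the transition state. The forecaster concluded that the barrier would stand somewhat above that of a bare allyl amine oxide.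

B: And the bonds themselves?

A: In the reactant N3 is bonded to O2 and C6; in the product O2 is bonded to N3 and C4. C4-O2 forms and C6-N3 breaks, while C8-C6 turns into a double bond and C4-C8 becomes single. The forecaster reasoned that a positively charged nitrogen would be a good leaving group and that the bond to C6 would be weak. It expected C6-N3 to be clearly stretched at the transition state. The forecaster argued that an early transition state should leave C4-O2 long. The tight cyclic array should keep that distance from growing much further.

B: So what comes out?

A: In kind, the step is a [2,3]-sigmatropic shift of an N-allyl amine oxide. The source of both geometries and energies is the neural network potential OrbMol v2. The zero is the reactant-side minimum, in gas-phase electronic energy, save where noted. For this step the computation returns a barrier of 23.8 kcal/mol. The blind guess of 18.0 kcal/mol for the barrier lay 5.8 kcal/mol too low. The path began from one starting conformer.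

B: How do the bonds look at the saddle point?

A: GFN2-xTB supplied the bond orders, of Wiberg's kind. In the allyl chain the saddle point shows a C8-C6 bond order of 1.48 at the saddle point beside a C4-C8 bond order of 1.42.

B: And the bond to nitrogen?

A: The reactant has a C6-N3 distance of 1.51 Å in the path's first minimum. The saddle point has a C6-N3 bond order of 0.36 at the transition state and C6-N3 measuring 1.99 Å in the transition structure. The forecast of 2.00 Å for C6-N3 was 0.01 Å too long.

B: The bond to oxygen?

A: The product has a C4-O2 separation of 1.43 Å at the product end. The saddle point shows a C4-O2 bond order of 0.43 in the transition state and C4-O2 measuring 1.94 Å at the saddle. The guess of 2.12 Å for C4-O2 lay 0.18 Å too long. The potential imitates ωB97M-V in def2-TZVPD. One shift fitted to DFT on like steps lowered the energy of the saddle point by three tenths of a kcal/mol.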